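I begin with the drawing: `N#CC[C:7](=[CH2:1])[CH2:9][O:4][C:3]#[N:5]>>N#CC[C:7]([CH2:1][N:5]=[C:3]=[O:4])=[CH2:9]`. C7 carries a cyanomethyl group and sits between the two methylene carbons C1 and C9. C9 bears the oxygen O4 of the cyanate group, and C3 links O4 to N5. The cyano group of the substituent stands outside the reacting atoms. O4-C9 breaks and N5-C1 forms. C7-C1 drops to a single bond and C9-C7 rises to a double bond. C3-O4 rises to a double bond too, and C3-N5 drops from a triple to a double bond. At the transition state the reacting atoms form a ring of six atoms.

The step drawn here, read from left to right, is a [3,3]-sigmatropic rearrangement of an allylic cyanate or thiocyanate to an isocyanate or isothiocyanate.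

Now I ask how high the step stands. The forecaster reasoned that the group on C7 takes no part in making or breaking bonds. It expected a weak carbon-oxygen bond to break and a strong carbon-nitrogen bond to form. It expected the barrier to stay close to that of the parent allyl cyanate. The forecaster reasoned that the change from cyanate to isocyanate should supply the driving force. It expected the reaction to run downhill, since a strong carbon-oxygen double bond should replace a single bond.

I fix my terms next: the level is ωB97M-V/def2-TZVP//B3LYP-D3(BJ)/def2-SVP in the gas phase, the energies are given in electronic energy and a barrier is counted from the reactant at its lowest located minimum, unless something else is named. I commit to the bare electronic energy as my start. The saddle point stands at a barrier of 20.5 kcal/mol at ωB97M-V/def2-TZVP//B3LYP-D3(BJ)/def2-SVP in the gas phase, in electronic energy, above the reactant at its lowest located minimum. The blind forecast of 24.0 kcal/mol for the barrier in electronic energy above the reactant at its lowest located minimum at ωB97M-V/def2-TZVP//B3LYP-D3(BJ)/def2-SVP in the gas phase lies 3.5 kcal/mol over the calculated value.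

Zero-point energy is my next term. I land on a barrier of 19.1 kcal/mol at ωB97M-V/def2-TZVP//B3LYP-D3(BJ)/def2-SVP in the gas phase, in electronic energy with zero-point energy, above the reactant at its lowest located minimum. The enthalpy of activation is the heat content of the saddle point minus that of the reactant, with zero-point and thermal energy counted in both. For this step I write down a barrier of 18.8 kcal/mol at ωB97M-V/def2-TZVP//B3LYP-D3(BJ)/def2-SVP in the gas phase, in enthalpy, above the reactant at its lowest located minimum.

I add the next term. I get a barrier of 20.1 kcal/mol at ωB97M-V/def2-TZVP//B3LYP-D3(BJ)/def2-SVP in the gas phase, in free energy (harmonic, 1 atm), above the reactant at its lowest located minimum. Then I turn to the low modes. Their treatment gives a barrier of 19.7 kcal/mol at ωB97M-V/def2-TZVP//B3LYP-D3(BJ)/def2-SVP in the gas phase, in free energy (low modes after Grimme, 1 atm), above the reactant at its lowest located minimum. I switch the standard state last. That leaves a barrier of 20.1 kcal/mol at ωB97M-V/def2-TZVP//B3LYP-D3(BJ)/def2-SVP in the gas phase, in free energy (harmonic, 1 M), above the reactant at its lowest located minimum and a barrier of 19.7 kcal/mol at ωB97M-V/def2-TZVP//B3LYP-D3(BJ)/def2-SVP in the gas phase, in free energy (low modes after Grimme, 1 M), above the reactant at its lowest located minimum.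

From where do I count? The path offers its own starting point. There I read a barrier of 20.5 kcal/mol at ωB97M-V/def2-TZVP//B3LYP-D3(BJ)/def2-SVP in the gas phase, in electronic energy, above the minimum at the reactant end of the path.

Where does the step lead? The path ends at a reaction energy of -27.0 kcal/mol at ωB97M-V/def2-TZVP//B3LYP-D3(BJ)/def2-SVP in the gas phase, in electronic energy, between the minima at the two ends of the path. Reactant and product give a reaction energy of -27.0 kcal/mol at ωB97M-V/def2-TZVP//B3LYP-D3(BJ)/def2-SVP in the gas phase, in electronic energy, between the reactant and the product, each at its lowest located minimum. The geometry method gives a reaction energy of -31.2 kcal/mol at B3LYP-D3(BJ)/def2-SVP in the gas phase, in electronic energy, between the minima at the two ends of the path. As for the driving force, the blind forecast of -21.0 kcal/mol for the reaction energy in electronic energy between the reactant and the product, each at its lowest located minimum at ωB97M-V/def2-TZVP//B3LYP-D3(BJ)/def2-SVP in the gas phase lies 6.0 kcal/mol over the calculated value.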